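The question is how far along its path the saddle point of this step lies, how that goes with the reaction energy, and where the step stands among its class.

On the left of `CC(C)(C)OC[CH:3]=[O+:1][BH3-:4]>>CC(C)(C)OC[CH2:3][O:1][BH2:4]`, C3 carries one hydrogen and a methylene group, and that methylene carbon is bonded to an ether oxygen that bears a tert-butyl group. C3 is joined by a double bond to O1, which bears a formal positive charge. O1 is also bonded to B4, which bears a formal negative charge. B4 holds three hydrogens, H4 among them, and carries no carbon group. O1 has no neighbours beyond C3 and B4. Without labels, the reactant is `[BH3-][O+]=CCOC(C)(C)C` and the product is `BOCCOC(C)(C)C`.

As drawn, from left to right, this step is a hydride shift from boron to carbon in the Lewis adduct of a borane and a carbonyl compound.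

The reacting atoms are H4, B4, C3 and O1. The ether oxygen stands one carbon away from C3, and it is no reacting atom; neither is the tert-butyl group at the end of the chain. One bond forms, H4-C3, and one breaks, B4-H4. H4 moves from B4 to C3, and O1 stays bonded to both of them. C3-O1 drops to a single bond. The link between O1 and B4 is drawn single on both sides of the arrow.

On the right, C3 carries two hydrogens, the former H4 and the one it had, beside the methylene group and O1, so it has four single bonds. B4 holds two hydrogens and O1, and as drawn it has three bonds in place of four. The formal charges on O1 and B4 are gone from the drawing. The tert-butyl group, the ether oxygen, the methylene group and the two other hydrogens on B4 stand on the right as they stood on the left.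

How far has H4 travelled from B4 towards C3 at the saddle point? What remains is to place that point between these two structures, and then to place the step among its class.

A bond's progress is the share made of its change in Wiberg bond order from end to end of the path; the energies, electronic, in the gas phase, at B3LYP-D3(BJ)/def2-SVP, count from the minimum at the reactant end of the path. 15.5 kcal/mol is the barrier, -38.9 kcal/mol the reaction energy. The saddle point in numbers: H4-C3 2.01 Å (bond order 0.09) and B4-H4 1.25 Å (bond order 0.84). At the saddle point the two forming and breaking bonds have come 11% of their way on the mean; its class, 180 steps computed alike, has a median of 11%, with eight of ten from 4% to 14%: this step lies inside that span. Up to a reaction energy of -37.6 kcal/mol, their median, these steps make up the more downhill half, with saddle points at a median of 12%; the other half at 9%: 3 points apart, the more downhill half the further along, but step by step the tie is weak (a correlation of -0.23 between reaction energy and progress; short of -0.50): in this class the two halves do not part clearly; this step is of the more downhill half. Its class beside two others computed alike, in the order of their median reaction energies; each gives that median and the median of how far the bonds have come at the saddle points: this step's own class, 180 steps: -37.6 kcal/mol, 11%; 97 steps of the kind a ring closure of an N-acyl nitrile imine to a 1,3,4-oxadiazole: -31.8 kcal/mol, 16%; 85 steps of the kind a retro-hetero-Diels-Alder loss of sulfur dioxide from a sultine to a diene: +7.3 kcal/mol, 55%. Eight of ten or more of the steps of this step's class keep within 7 points of its median; allow for as much on a next step of the class. At the more reliable ωB97M-V/def2-TZVP the median reaction energy for the ring closure of an N-acyl nitrile imine to a 1,3,4-oxadiazole would be about -41 kcal/mol in place of -31.8 kcal/mol.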